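Take the reactant as drawn, `C=[C:4]([CH:9]=O)[C:5](C)=[C:8]=O`, and look at what sits where. C4 carries a methylene end and the formyl group, whose carbon is C9. Its neighbour C5 carries a methyl group and is double-bonded to C8, the ketene carbon, which holds the oxygen.

Now the whole step: `C=[C:4]([CH:9]=O)[C:5](C)=[C:8]=O>>C=[C:4]1[C:8](=O)[C:5]1(C)[CH:9]=O`. What must change? C5-C9 forms and C4-C8 forms, C4-C9 breaks, and C5-C8 drops to a single bond. You can read the outcome off `C=[C:4]1[C:8](=O)[C:5]1(C)[CH:9]=O`: C4, C5 and C8 make a ring of three carbons, the formyl group stands on C5 beside the methyl group, and the methylene end stays on C4.

What would you expect from these structures alone? The forecaster reasoned that ring closure and a shift of the formyl group would be coupled in one step. It expected both to be costly. The ketene would have to give up its cumulated stabilisation. The formyl group would have to pass through a bridged arrangement between C4 and C5 while the ring closed. The forecaster expected a barrier above that of a simple ring closure.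

And the sequence? The forecaster thought that closing C4-C8 would perturb the system first. The formyl group would slide to C5 only once that bond was largely present. The forecaster expected the saddle point to sit around the ring closure. The forecaster concluded that the path would run in two stages through one transition state. That transition state should sit roughly midway along the overall change.

Now follow the path itself. What follows is electronic energy at B3LYP-D3(BJ)/def2-SVP in the gas phase wherever nothing else is named, with each barrier counted from the minimum at the reactant end of the path. By bond order is meant the Wiberg bond order in the IAO basis. The bonds to watch on the climb are C4-C8 and C5-C9. At 49% of the stretch of the path in which the bonds change the electronic energy at B3LYP-D3(BJ)/def2-SVP in the gas phase is 76.1 kcal/mol above the minimum at the reactant end of the path, with C5-C9 at 2.20 Å (bond order 0.19), C4-C8 at 1.60 Å (0.74), C4-C9 at 1.50 Å (0.96).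

Where does the transition state lie? The transition state comes at 62% of the stretch of the path in which the bonds change. The blind forecast that the transition state would be central holds: the three forming and breaking bonds have made 50% of their change in bond order at the transition state, on average: by that measure (under 40% early, over 60% late) it is central; where it lies on the way, in per cent of the stretch, is another measure.

How high does it stand? The calculation gives a 79.9 kcal/mol barrier in electronic energy above the minimum at the reactant end of the path at ωB97M-V/def2-TZVP//B3LYP-D3(BJ)/def2-SVP in the gas phase. Next to that stands an 80.0 kcal/mol barrier in electronic energy above the minimum at the reactant end of the path at B3LYP-D3(BJ)/def2-SVP in the gas phase. The blind forecast of 38.0 kcal/mol for the barrier in electronic energy above the minimum at the reactant end of the path at B3LYP-D3(BJ)/def2-SVP in the gas phase was 42.0 kcal/mol too low.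

Turn now to C4-C9, the bond that breaks, and to C5-C9, the bond that forms. At 74% of the stretch of the path in which the bonds change the electronic energy at B3LYP-D3(BJ)/def2-SVP in the gas phase is 73.5 kcal/mol above the minimum at the reactant end of the path, with C5-C9 at 1.61 Å (bond order 0.84), C4-C8 at 1.45 Å (1.00), C4-C9 at 1.64 Å (0.63). At 74% of that stretch the path is not yet at its end: the energy there lies 46.0 kcal/mol above the minimum at the product end of the path. The step has a reaction energy of 27.5 kcal/mol in electronic energy between the minima at the two ends of the path at B3LYP-D3(BJ)/def2-SVP in the gas phase.

Do the bonds change together or one after the other? The blind forecast that C4-C8 would change before C5-C9 along the path holds: along the path C5-C9 lags behind C4-C8. Along the path C5-C9 changes before C4-C9. C4-C8 reaches half of its change at 39% of the stretch of the path in which the bonds change; C5-C9 reaches half of its change at 63% of that stretch; C4-C9 reaches half of its change at 79% of that stretch. The forecast that the saddle point would sit around the ring closure does not hold: the saddle point comes later, as C5-C9 forms. Last, the shape of the path: the blind forecast that the path would run in two stages does not hold: the path has a single stage.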